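The bonds to be made and the bonds to be broken can all be named by the labels on the step as drawn: `CC(C)C[CH:6]=[CH2:9].C[C:7](=[O:4])[O:8][OH:10]>>CC(C)C[C@H:6]1[CH2:9][O:10]1.C[C:7]([OH:4])=[O:8]`. The step drawn here, read from left to right, is an epoxidation of an alkene by a peracid (the Prilezhaev reaction). Two molecules stand on the left. The alkene has its double bond between C6 and C9 at the end of the chain: C9 is a methylene end bearing two hydrogens, and C6 bears one hydrogen and an isobutyl group, whose branching carbon lies one methylene away from C6. The peracid is peracetic acid: C7 bears a methyl group, is doubly bonded to O4 and singly bonded to O8; O8 is joined to O10, and O10 carries H10. Three bonds form: C9-O10, C6-O10 and H10-O4. Two bonds break: O10-H10 and O10-O8. Three further bonds stay in place and change their order: C9-C6 drops to a single bond, C7-O4 drops to a single bond, and O8-C7 rises to a double bond. All of this is drawn as one step, in which O10 passes from the peracid to the alkene and H10 passes from O10 to O4. The methyl group of the peracid and the isobutyl group of the alkene stand outside the list of changing bonds. What is new in the epoxide is a three-membered ring of C6, C9 and O10; C6, drawn with a defined configuration, is now a stereocentre bearing the isobutyl group and one hydrogen. The other product is acetic acid, in which O8 is the carbonyl oxygen on C7 and O4 carries the former H10. In this class two molecules meet at the saddle point; level, geometries and harmonic frequencies: B3LYP-D3(BJ)/def2-SVP; ideal gases, 298.15 K, 1 atm each; barriers count from the separated molecules. Added here are the changes in zero-point energy and thermal enthalpy and the entropy term, which is minus the temperature times the change in entropy. In electronic energy 13.1 kcal/mol, in free energy 23.0 kcal/mol: this reaction's correction comes to +9.9 kcal/mol. The entropy term alone comes to +10.0 kcal/mol: at the saddle point two molecules move as one unit, and free motion has turned into vibration. 177 reactions counted for the class: a median correction of +10.8 kcal/mol, four in five between +10.2 kcal/mol and +11.8 kcal/mol; here it lies under that range. A margin of 1.0 kcal/mol around the electronic barrier plus 10.8 kcal/mol took in at least four in five of these reactions: keep it for a further reaction. Here: 23.9 kcal/mol by the sum, 23.0 kcal/mol by the calculation: 0.9 kcal/mol apart, inside the margin; the margin is the longer of that range's two sides from the median, so a reaction beyond the end nearer the median can still lie inside it.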